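We write the step on the board and read it from left to right, slowly, letting the structures speak before any energy enters: `CC[C:8]#[N+:3][CH2-:1].CN(C)C(=O)[C:2]#[CH:9]>>CC[C:8]1=[N:3][CH2:1][CH:9]=[C:2]1C(=O)N(C)C`.

On seeing these structures the forecaster thought of the left-hand molecule as a very reactive dipole, with a poorly stabilised negative charge on C1.

As drawn, from left to right, this step is a 1,3-dipolar cycloaddition of a nitrile ylide to an alkyne.

Partner A is `[CH2-:1][N+:3]#[C:8]CC`, which bears C1, N3 and C8, and partner B is `[CH:9]#[C:2]C(=O)N(C)C`, which bears C2 and C9.

Let us read the drawing before going on. In partner A, C1 carries the formal negative charge, N3 the formal positive charge, and C8 the ethyl group. In partner B, C2 carries the dimethylamide group and C9 a hydrogen. Two bonds form, C8-C2 and C1-C9. The product as drawn contains a five-membered ring.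

The forecaster reasoned that C9 would be the electrophilic end of partner B. It expected the filled orbital of partner A at C1 to meet the empty orbital of partner B at C9. The forecaster concluded that C1-C9 should be the shorter forming bond at the transition state and that C8-C2 should be the longer one. The forecaster argued that so reactive a dipole and an electron-poor alkyne should meet easily. It also judged that the transition state should come early, with both forming bonds still much longer than in the product. It guessed one figure for the barrier and one length for each forming bond.

Two questions now stand on the board: how high is the climb, and what does the saddle point look like? We take the energies to begin with, and the shape of the saddle point after them. Unless something else is named, barriers are counted from the separated molecules and given in electronic energy with zero-point energy, in the gas phase, at ωB97M-V/def2-TZVP//B3LYP-D3(BJ)/def2-SVP.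

The saddle point joining the two sides has a single imaginary frequency of 291i cm-1, and the path runs in one stage. For the step as a whole we write down a -93.0 kcal/mol reaction energy in electronic energy with zero-point energy between the separate, relaxed molecules of the two sides at ωB97M-V/def2-TZVP//B3LYP-D3(BJ)/def2-SVP in the gas phase. The climb itself comes out as a 2.1 kcal/mol barrier in electronic energy with zero-point energy above the separated molecules at ωB97M-V/def2-TZVP//B3LYP-D3(BJ)/def2-SVP in the gas phase. The blind forecast of 6.0 kcal/mol for the barrier in electronic energy with zero-point energy above the separated molecules at ωB97M-V/def2-TZVP//B3LYP-D3(BJ)/def2-SVP in the gas phase came out 3.9 kcal/mol too high.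

What has each partner paid to reach that shape, and what does the pair receive in return? The electronic distortion energy of partner B at B3LYP-D3(BJ)/def2-SVP in the gas phase, 4.0 kcal/mol, is smaller than that of partner A, 9.8 kcal/mol. Set beside these stands an electronic interaction energy of -15.2 kcal/mol between the two distorted partners at the transition state at B3LYP-D3(BJ)/def2-SVP in the gas phase.

Which pair of frontier orbitals lies closer? The gap from the HOMO of partner B to the LUMO of partner A at B3LYP-D3(BJ)/def2-SVP, 6.7 eV, is larger than the gap from the HOMO of partner A to the LUMO of partner B at B3LYP-D3(BJ)/def2-SVP, 4.4 eV.

Does charge pass between the partners at the saddle point? We need our conventions for that question. Charges are IAO charges and bond orders are Wiberg bond orders in the IAO basis, at B3LYP-D3(BJ)/def2-SVP. Partner A has given up 0.18 e of charge at the transition state, and partner B has taken up 0.18 e of charge at the transition state. At one reacting atom we set a charge of -0.07 e on C8 at the reactant end of the path beside a charge of 0.07 e on C8 at the transition state.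

Now the two forming bonds, one at a time. The optimised structure has a C8-C2 distance of 2.49 Å. The forecast of 2.75 Å for C8-C2 came out 0.26 Å too long. Its companion shows a C1-C9 distance of 2.50 Å. The forecast of 2.25 Å for C1-C9 came out 0.25 Å too short. C8-C2 at the transition state, 2.49 Å, and C1-C9, 2.50 Å, are about the same. For scale we write beside them a C8-C2 distance of 1.49 Å at the product end of the path and a C1-C9 distance of 1.50 Å.

How far have the bonds come in bond order? We read a C8-C2 bond order of 0.15 at the transition state and a C1-C9 bond order of 0.21. The bonds already present in the partners stand at a C2-C9 bond order of 2.62 and a C1-N3 bond order of 1.43. C8-C2 has covered 14% of the way to its product bond order, and C1-C9 has covered 21% of the way to its product bond order. The saddle point has a synchronicity of 0.81 at the transition state. On average the two forming bonds stand at 17% of their change in bond order at the transition state. On the position of the saddle point along the path, the blind forecast that the transition state would be early holds: the saddle point is early.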